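At first sight the structures are all there is to go on: `C/[N:4]=[C:2](\C)[O:6][c:1]1cccc(-c2ccco2)c1>>C[N:4]([C:2](C)=[O:6])[c:1]1cccc(-c2ccco2)c1`. As drawn, from left to right, this step is a Chapman rearrangement. The forecaster reasoned that N4 would act as an internal nucleophile toward the ipso carbon C1, giving an intramolecular substitution at that ring carbon.

The drawing fixes the atoms involved. On the left, C1 belongs to a benzene ring and is joined to O6. O6 is joined to C2, which carries a methyl group and a double bond to N4, and N4 carries a second methyl group. On the right, C1 is joined to N4, N4 keeps its methyl group and is singly bound to C2, and C2 keeps its own methyl group and has a double bond to O6. C1-N4 forms and C1-O6 breaks; O6-C2 rises to a double bond and C2-N4 drops to a single bond. The benzene ring also bears a furyl group, attached through the furan carbon next to the furan oxygen, and this group stands meta to C1 on both sides of the arrow.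

The forecaster reasoned that the step would pass through a cyclic arrangement of N4, C2, O6 and C1. It judged that this arrangement would impose a geometric constraint. The forecaster expected a partial disruption of the benzene ring at C1 as a second cost. The forecaster argued that a meta furyl group could not delocalise negative charge from the ipso position; it judged that the inductive pull of that group would be weak. The forecaster judged the two methyl groups electronically bland. It expected a barrier in the range of thermal aryl shifts, given the absence of strong acceptor groups ortho or para to C1. The forecaster pictured C1 at the saddle point in a distorted environment; it expected both partial bonds to be stretched beyond normal single-bond lengths. It judged that formation and cleavage would be comparable in degree; it concluded that the transition state would be central.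

The forecast can now be set beside the calculation. For all that comes next, what follows is free energy (low modes after Grimme, 1 M) at PBE0-D3(BJ)/def2-TZVP on geometries from B3LYP-D3(BJ)/def2-SVP in the gas phase wherever nothing else is named, with each barrier counted from the reactant at its lowest located minimum. The step as a whole carries a reaction energy in free energy (low modes after Grimme, 1 M) between the separate, relaxed molecules of the two sides at PBE0-D3(BJ)/def2-TZVP//B3LYP-D3(BJ)/def2-SVP in the gas phase that comes to -21.3 kcal/mol. The height of the saddle point is the next question. On the geometries optimised at B3LYP-D3(BJ)/def2-SVP, the saddle point's and those of the minima on both sides, the barrier in free energy (low modes after Grimme, 1 M) above the reactant at its lowest located minimum in the gas phase comes to 39.0 kcal/mol at B3LYP-D3(BJ)/def2-SVP, 39.0 kcal/mol at B3LYP/6-31G(d), 38.4 kcal/mol at ωB97X-D/6-311+G(d,p), 39.4 kcal/mol at ωB97X-D/def2-SVP and 36.2 kcal/mol at PBE0-D3(BJ)/def2-TZVP. The blind forecast of 38.0 kcal/mol for the barrier in free energy (low modes after Grimme, 1 M) above the reactant at its lowest located minimum at PBE0-D3(BJ)/def2-TZVP//B3LYP-D3(BJ)/def2-SVP in the gas phase came out 1.8 kcal/mol too high, which counts as a hit.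

A further question concerns a continuum placed around the molecule, taken for two media with two models each. Going from the gas phase to a conductor-like polarizable continuum model of toluene at B3LYP-D3(BJ)/def2-SVP, in electronic energy, lowers the barrier, counted from the reactant at its lowest located minimum, by 1.9 kcal/mol, and going from the gas phase to the SMD (solvation model based on density) continuum model of toluene at B3LYP-D3(BJ)/def2-SVP, in electronic energy, lowers the barrier, counted from the reactant at its lowest located minimum, by 2.1 kcal/mol. Going from the gas phase to a conductor-like polarizable continuum model of acetonitrile at B3LYP-D3(BJ)/def2-SVP, in electronic energy, lowers the barrier, counted from the reactant at its lowest located minimum, by 3.5 kcal/mol, and going from the gas phase to the SMD (solvation model based on density) continuum model of acetonitrile at B3LYP-D3(BJ)/def2-SVP, in electronic energy, lowers the barrier, counted from the reactant at its lowest located minimum, by 4.0 kcal/mol.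

The geometry of the saddle point comes next, starting from the bond that forms. The path shows C1-N4 at 1.43 Å at the product end of the path and C1-N4 at 1.82 Å at the transition state. The forecast of 1.95 Å for C1-N4 came out 0.13 Å too long, which counts as a hit. The bond that breaks is the counterpart, and the optimised structures give C1-O6 at 1.38 Å at the reactant end of the path and C1-O6 at 1.70 Å at the transition state. The forecast of 1.85 Å for C1-O6 came out 0.15 Å too long, which counts as a hit.

Bond orders add a second account of the same structure. By bond order is meant the Wiberg bond order in the IAO basis, by charge the IAO charge, at B3LYP-D3(BJ)/def2-SVP. The saddle point has C1-N4 with a bond order of 0.51 at the transition state and C1-O6 with a bond order of 0.57. The two bonds to C2 stand beside them, with O6-C2 with a bond order of 1.27 and C2-N4 with a bond order of 1.56. Charge is the next comparison, and the nitrogen shows a charge of -0.33 e on N4 at the reactant end of the path and a charge of -0.22 e on N4 at the transition state. The oxygen carries a charge of -0.33 e on O6 at the reactant end of the path and a charge of -0.39 e on O6 at the transition state.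

There remains the position of the saddle point along the path. Along the path the bonds change in one stage. C1-N4 has made 49% of its change in bond order at the transition state, and C1-O6 has made 41% of its change in bond order. The two forming and breaking bonds have made 45% of their change in bond order on average. The blind forecast that the transition state would be central holds: this is a central transition state.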